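We put the step on the board and read it from left to right: `O=C[CH2:6][C@H:2](c1ccco1)[O:3][CH:5]=[O:4]>>O=C/[CH:6]=[CH:2]/c1ccco1.[O:3]=[CH:5][OH:4]`.

We start with the bonds that have to be made and broken: H6-O4 forms, H6-C6 breaks and C2-O3 breaks. Beside them, C6-C2 rises to a double bond, O3-C5 rises to a double bond and C5-O4 drops to a single bond. Reading the drawing, H6 passes from C6, the carbon next to the aldehyde group, to O4 of the ester group, and that group leaves C2 through O3. The right side holds two separate molecules: the aldehyde that still carries its furan ring, and the acid.

As drawn, from left to right, this step is an ester pyrolysis (syn elimination of an acid from a carboxylic or carbonic ester).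

The saddle point of this step was located at B3LYP-D3(BJ)/def2-SVP, and the minima on both sides were optimised at that same level. At the saddle point the reacting atoms C6, H6, O4, C5, O3 and C2 form a ring of six atoms. Its shape is s-cis: the non-reacting carbonyl group on C6 has its oxygen on the same side of its bond to C6 as the forming double bond C6-C2.

Every other level here is a single point on those geometries. How high does this saddle point stand above the reactant? By how much does that number differ when we keep the geometries and change the level? And how much energy separates the two sides of the equation?

What follows is electronic energy at B3LYP-D3(BJ)/def2-SVP in the gas phase, with each barrier counted from the reactant at its lowest located minimum, wherever nothing else is named.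

We take the two single points in turn, and we begin with what each does to the barrier. For the first of them, set against B3LYP-D3(BJ)/def2-SVP, M06-2X/6-311+G(d,p)//B3LYP-D3(BJ)/def2-SVP raises the barrier, counted from the reactant at its lowest located minimum, by 9.9 kcal/mol; both barriers are in electronic energy in the gas phase. With the second single point on the board, set against B3LYP-D3(BJ)/def2-SVP, ωB97X-D/def2-SVP//B3LYP-D3(BJ)/def2-SVP raises the barrier, counted from the reactant at its lowest located minimum, by 6.9 kcal/mol; both barriers are in electronic energy in the gas phase.

Now for the barriers themselves. Starting from the level of the geometry and keeping the same order, one set of structures, the saddle point and the minima on both sides as optimised at B3LYP-D3(BJ)/def2-SVP, gives a barrier in electronic energy above the reactant at its lowest located minimum in the gas phase of 32.0 kcal/mol at B3LYP-D3(BJ)/def2-SVP, 41.9 kcal/mol at M06-2X/6-311+G(d,p) and 38.9 kcal/mol at ωB97X-D/def2-SVP.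

That leaves the two sides of the equation, with the aldehyde and the acid as separate molecules. At the level of the geometry we write down an 8.2 kcal/mol reaction energy at B3LYP-D3(BJ)/def2-SVP in the gas phase, in electronic energy, between the separate, relaxed molecules of the two sides. Next on the board comes a 9.1 kcal/mol reaction energy at M06-2X/6-311+G(d,p)//B3LYP-D3(BJ)/def2-SVP in the gas phase, in electronic energy, between the separate, relaxed molecules of the two sides. Then comes a 12.3 kcal/mol reaction energy at ωB97X-D/def2-SVP//B3LYP-D3(BJ)/def2-SVP in the gas phase, in electronic energy, between the separate, relaxed molecules of the two sides.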